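For `Clc1cccc([C@H:2]([CH:3]=[CH2:9])[O:6][C:8]#[N:7])c1>>Clc1cccc(/[CH:2]=[CH:3]/[CH2:9][N:7]=[C:8]=[O:6])c1`, which bonds change, and what does the calculation give for the barrier of this step and for a next step of its class?

The bond to be made is N7-C9, and the bond to be broken is O6-C2. As drawn, from left to right, this step is a [3,3]-sigmatropic rearrangement of an allylic cyanate or thiocyanate to an isocyanate or isothiocyanate.

The reactant is the cyanate. Its C2 is a stereocentre that carries four different groups: one hydrogen, a benzene ring, O6 and the vinyl group made of C3 and C9. The benzene ring bears one chlorine, meta to the ring carbon bonded to C2. C3 bears one hydrogen and is double-bonded to C9, a methylene end with two hydrogens. O6 links C2 to C8, and C8 is triple-bonded to N7, a terminal nitrogen. The cyano group therefore sits on oxygen. Read along the reactant as drawn, the atoms C9, C3, C2, O6, C8 and N7 make an open chain of six, and the two atoms that join, C9 and N7, are its two ends. At the saddle point, the reacting atoms form a ring of six atoms.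

Four further bonds change. C8-O6 rises to a double bond, and C2-C3 rises to a double bond. C3-C9 drops to a single bond. N7-C8 is a triple bond in the cyanate and a double bond in the product.

The product is new in two places. Its methylene carbon C9 now bears the isocyanate group through N7, with C8 double-bonded to both N7 and O6. The new C2-C3 double bond is drawn trans, with the benzene ring on C2 and C9 on C3, and C2 is a stereocentre no longer.

On geometries from B3LYP-D3(BJ)/def2-SVP throughout: electronic energies in the gas phase, with barriers from the reactant at its lowest located minimum. At B3LYP-D3(BJ)/def2-SVP this step's barrier is 9.7 kcal/mol, at B3LYP-D3(BJ)/def2-TZVP 7.2 kcal/mol: a move by -2.5 kcal/mol. Eight of ten of the 165 steps of its class computed alike show a move between -2.6 kcal/mol and -0.8 kcal/mol, with a median of -2.1 kcal/mol: this step lies inside that span. For a next step of this class computed alike: add the class's median to the barrier at B3LYP-D3(BJ)/def2-SVP and allow for 1.3 kcal/mol: in eight of ten or more of these steps the sum lay that near the barrier at B3LYP-D3(BJ)/def2-TZVP. This step's own sum, 7.6 kcal/mol, misses its barrier at B3LYP-D3(BJ)/def2-TZVP by 0.4 kcal/mol: within the allowance; without the median added the miss is 2.5 kcal/mol; this step is itself among the 165 steps counted.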